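Before any energy is asked for, what sits on the reacting atoms? The step as drawn is `CO[c:9]1o[cH:1][cH:8][cH:3]1.CC(=O)OC[CH:4]=[O:2]>>CO[C@@:9]12O[C@@H:1]([CH:8]=[CH:3]1)[O:2][C@@H:4]2COC(C)=O`. In the furan, C9 carries the methoxy group and the ring oxygen. C1, on the far side of that ring oxygen, carries a hydrogen, and C3 and C8 lie between the two. In the aldehyde, C4 is double-bonded to O2 and carries the acetoxymethyl group on its other side.

The step drawn here, read from left to right, is a hetero-Diels-Alder reaction of a diene with a heterodienophile.

What has to change? C9-C4 forms and C1-O2 forms. In the drawn product, C3-C8 rises to a double bond, while C9-C3, C8-C1 and C4-O2 each drop to a single bond. The reacting atoms form a ring of six atoms at the transition state, which is exo, with acetoxymethyl as the reference group.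

How hard should this be, judging from the structures alone? The forecaster reasoned that a carbonyl group would be a poorer dienophile than a carbon-carbon double bond. It expected the methoxy group to make up for this by raising the orbital energy of the diene. And where should the step end? The forecaster reasoned that the furan ring would give up its stabilization. A carbonyl pi bond would be traded for two sigma bonds in a bicyclic frame. The forecaster judged that the new acetal carbons would help somewhat, and it expected a net release of energy.

Those are arguments, and a sceptic wants a number, with its zero stated first: unless something else is named, barriers are counted from the separated molecules and given in electronic energy, in the gas phase, at ωB97M-V/def2-TZVP//B3LYP-D3(BJ)/def2-SVP. For this saddle point the calculation arrives at a barrier of 24.6 kcal/mol in electronic energy above the separated molecules at ωB97M-V/def2-TZVP//B3LYP-D3(BJ)/def2-SVP in the gas phase. The blind forecast of 23.0 kcal/mol for the barrier in electronic energy above the separated molecules at ωB97M-V/def2-TZVP//B3LYP-D3(BJ)/def2-SVP in the gas phase turned out 1.6 kcal/mol too low, which counts as a hit.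

How much does that figure depend on the method? Keeping the structures of the saddle point and of the minima on both sides as B3LYP-D3(BJ)/def2-SVP gave them, the barrier in electronic energy above the separated molecules in the gas phase is 22.0 kcal/mol at B3LYP-D3(BJ)/def2-SVP, 26.2 kcal/mol at B3LYP-D3(BJ)/def2-TZVP, 25.9 kcal/mol at M06-2X/def2-TZVP, 18.8 kcal/mol at PBE0-D3(BJ)/def2-SVP and 24.6 kcal/mol at ωB97M-V/def2-TZVP. Each needs checking against the level that made the geometries. For the first comparison, from B3LYP-D3(BJ)/def2-SVP to B3LYP-D3(BJ)/def2-TZVP//B3LYP-D3(BJ)/def2-SVP the barrier, counted from the separated molecules, rises by 4.2 kcal/mol; both barriers are in electronic energy in the gas phase. For a second functional, from B3LYP-D3(BJ)/def2-SVP to M06-2X/def2-TZVP//B3LYP-D3(BJ)/def2-SVP the barrier, counted from the separated molecules, rises by 3.9 kcal/mol; both barriers are in electronic energy in the gas phase. And for a third, from B3LYP-D3(BJ)/def2-SVP to PBE0-D3(BJ)/def2-SVP//B3LYP-D3(BJ)/def2-SVP the barrier, counted from the separated molecules, falls by 3.2 kcal/mol; both barriers are in electronic energy in the gas phase.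

Where does the step lead? The path has a reaction energy that comes to 4.9 kcal/mol in electronic energy between the minima at the two ends of the path at ωB97M-V/def2-TZVP//B3LYP-D3(BJ)/def2-SVP in the gas phase. The same path carries a reaction energy that comes to 12.0 kcal/mol in electronic energy between the minima at the two ends of the path at B3LYP-D3(BJ)/def2-SVP in the gas phase. The two sides show a reaction energy that comes to -2.6 kcal/mol in electronic energy between the separate, relaxed molecules of the two sides at ωB97M-V/def2-TZVP//B3LYP-D3(BJ)/def2-SVP in the gas phase. The blind forecast of -10.0 kcal/mol for the reaction energy in electronic energy between the separate, relaxed molecules of the two sides at ωB97M-V/def2-TZVP//B3LYP-D3(BJ)/def2-SVP in the gas phase turned out 7.4 kcal/mol too low.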